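Which bonds does the step `Cl[C:3]#[N+:1][O-:5].COC(=O)[C:7]#[C:8]C(F)(F)F>>COC(=O)[c:7]1[o:5][n:1][c:3](Cl)[c:8]1C(F)(F)F` make and break, and what does the calculation give for its barrier?

As drawn, from left to right, this step is a 1,3-dipolar cycloaddition of a nitrile oxide to an alkyne.

Two bonds have to form, C3-C8 and O5-C7, and none of the drawn bonds has to break. The nitrile oxide is `[O-:5][N+:1]#[C:3]Cl`: C3 carries the chlorine and is triply bonded to N1, which bears a formal positive charge and is joined to O5, which bears a formal negative charge. The alkyne is `COC(=O)[C:7]#[C:8]C(F)(F)F`: its triple bond C8-C7 joins two carbons, with C7 carrying the methyl ester group through the carbonyl carbon of that ester and C8 carrying the trifluoromethyl group. In the product `COC(=O)[c:7]1[o:5][n:1][c:3](Cl)[c:8]1C(F)(F)F`, the atoms O5, N1, C3, C8 and C7 make up a five-membered ring, and neither N1 nor O5 bears a formal charge. C3-N1 drops to a double bond. C8-C7 drops to a double bond as well.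

The geometries are those optimised in the gas phase, and a solvent model enters by single-point energies on them; a barrier is counted from the separated molecules; every barrier here is an electronic energy at B3LYP-D3(BJ)/def2-SVP. The barrier of this step is 2.7 kcal/mol in the gas phase, 3.6 kcal/mol in a conductor-like polarizable continuum model of toluene; that makes a shift of +0.9 kcal/mol. With 285 steps of this class counted, the shifts centre on a median of +1.1 kcal/mol, with eight of ten inside +0.6 kcal/mol to +1.6 kcal/mol; this step belongs to those counted and lies within that span. Where a further step of this class comes in, the estimate of the barrier in the conductor-like model of toluene is the value in the gas phase plus 1.1 kcal/mol, plus or minus 0.5 kcal/mol (so far does the span reach from its median); the margin speaks of the shift alone and leaves open whether the continuum model is right. Worked through for this step, 2.7 kcal/mol plus 1.1 kcal/mol equals 3.8 kcal/mol, and the calculation in the conductor-like model of toluene has 3.6 kcal/mol, a distance of 0.2 kcal/mol, inside the margin; without the 1.1 kcal/mol of the rule the gap is 0.9 kcal/mol.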